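Take the reaction as drawn, `O=[S:5]1(=O)[CH2:1][CH:6]=[C:2](Cl)[CH2:9]1>>O=[S:5]=O.Cl[C:2]([CH:6]=[CH2:1])=[CH2:9]`, and begin with what sits on and beside the atoms that take part. What do you see on S5? Two oxygens, each doubly bonded, and the two ring carbons C1 and C9. And on those two carbons? Each is a methylene carbon, with two hydrogens, its bond to S5 and one bond to a ring carbon. Now step to their neighbours. C1 has C6 beside it, and C6 carries one hydrogen. C9 has C2 beside it, and C2 carries the chlorine. That chlorine is the one substituent on the carbon chain, so the two carbons bonded to S5 differ, though the difference stands one atom away from each of them.

Now look at the whole molecule. The reactant `O=S1(=O)CC=C(Cl)C1` is a five-membered ring of one sulfur and four carbons, with one carbon-carbon double bond in it. On the right you find two molecules, `O=S=O` and the diene `C=CC(=C)Cl`.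

The step drawn here, read from left to right, is a cheletropic loss of sulfur dioxide from a 3-sulfolene to a diene.

What has to change? Begin at the sulfur. C1-S5 breaks, and C9-S5 breaks. That makes two bonds that break, and S5 leaves the carbon chain with both of its oxygens. No bond forms between atoms that were unbonded in the reactant: every other change lies inside the chain of four carbons. C1-C6 rises to a double bond. C2-C9 rises to a double bond. C6-C2 drops to a single bond.

Now read along the chain of the diene. C1 and C9 are its two methylene ends, C6 keeps its hydrogen, and C2 keeps its chlorine. Count the hydrogens on the chain: five, with two on C1, two on C9 and one on C6, and none of them moves. The ring is gone, and the four carbons stand as an open chain.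

So how long are C1-S5 and C9-S5 at the saddle point, and how far have these two bonds come there?

At B3LYP-D3(BJ)/def2-SVP in the gas phase: electronic energies, counted from the minimum at the reactant end of the path; a bond's progress is the share made of its change in Wiberg bond order between the path's two ends. The barrier comes to 19.7 kcal/mol, the reaction energy to +1.7 kcal/mol. At the saddle point C1-S5 measures 2.42 Å (bond order 0.30) and C9-S5 measures 2.20 Å (bond order 0.41). There the two breaking bonds have come 53% of their way on the mean; in its class, 408 steps computed alike, the median is 54% and eight of ten lie between 50% and 58%: this step lies inside that span. Up to a reaction energy of +1.1 kcal/mol, their median, these steps make up the half with the lower reaction energies, with saddle points at a median of 54%; the other half at 55%: within a point of each other: in this class the two halves do not part; this step is of the half with the higher reaction energies. Three classes, computed alike and ordered by their median reaction energies, each with that median and, behind it, the median of how far the bonds have come at its saddle points: 123 steps of the kind a 1,3-dipolar cycloaddition of an azomethine ylide to an alkyne: -67.2 kcal/mol, 21%; 165 steps of the kind a hetero-Diels-Alder reaction of a heterodiene with an alkene: -29.0 kcal/mol, 35%; this step's own class, 408 steps: +1.1 kcal/mol, 54%. On a next step of this step's class allow for 4 points to either side of the class's median: eight of ten or more of its steps lie within that. On the same geometries the more reliable ωB97M-V/def2-TZVP gives this step a barrier of 34.0 kcal/mol. For steps of this kind ωB97M-V/def2-TZVP puts the reaction energy about 13 kcal/mol higher than B3LYP-D3(BJ)/def2-SVP does, which would make it about +15 kcal/mol for this step. At ωB97M-V/def2-TZVP the median reaction energy for this step's class would be about +14 kcal/mol in place of +1.1 kcal/mol.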